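`s1cc(C(=O)O)nc1[C@@H]1O[C@@H]2[C@H](CC1)[C@@H](COc1cccc(Cl)c1)[C@H]([OH:8])C2.N(C)(c1cc[n+:1](cc1)[C:6](C)=O)C.O=C([O-:3])C`

We write O8-C6, H8-O3, C6-N1 and O8-H8 on the board, and beside them the reaction as drawn: `s1cc(C(=O)O)nc1[C@@H]1O[C@@H]2[C@H](CC1)[C@@H](COc1cccc(Cl)c1)[C@H]([OH:8])C2.N(C)(c1cc[n+:1](cc1)[C:6](C)=O)C.O=C([O-:3])C>>n1c([C@H]2CC[C@@H]3[C@H]([C@H]([O:8][C:6](=O)C)C[C@@H]3O2)COc2cc(ccc2)Cl)scc1C(O)=O.O=C(C)[OH:3].[n:1]1ccc(N(C)C)cc1`. O8-C6 and H8-O3 form; C6-N1 and O8-H8 break. The drawing shows an acyl transfer from an acyl pyridinium ion to an alcohol, with a carboxylate taking the proton.

Let us take the structures slowly and see what stands on each reacting atom. The substrate has a five-membered carbocycle fused to a six-membered ring that holds one oxygen. The hydroxyl group with O8 and H8 stands on the carbocycle. The ring carbon next to the one bearing O8 carries a methylene group, linked through oxygen to a chlorophenyl ring, and on the other side of that carbon lies a ring methylene. A thiazole ring with a carboxylic acid is attached to the six-membered ring, and we find that acid unchanged in the product.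

Now the acylating partner. C6 is the carbonyl carbon of an acetyl group, bonded to a methyl group, a carbonyl oxygen and N1. N1 is the ring nitrogen of the acetyl dimethylaminopyridinium and bears the positive formal charge, with the dimethylamino group across the ring from it. O3 belongs to the acetate and bears the negative formal charge. In the products, C6 is bonded to O8, the former H8 is bonded to O3, and N1 is the neutral nitrogen of a pyridine ring.

So we have three partners meeting at one hydroxyl group, and the questions write themselves. What does the transition state look like? How long are O8-C6 and C6-N1 there? Where does H8 stand between O8 and O3, and is it nearer to one of them?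

The saddle point shows lengths of 1.99 Å for O8-C6 and 1.13 Å for H8-O3 and 1.52 Å for C6-N1 and 1.31 Å for O8-H8 at the saddle. For comparison, the reactant side has C6-N1 measuring 1.45 Å at the start of the path and an O8-H8 distance of 1.00 Å at the path's reactant end. In the product we find O8-C6 at 1.34 Å at the path's product end and an H8-O3 distance of 1.00 Å at the end of the path.

For the next numbers, bond orders are Wiberg values, computed with GFN2-xTB. How far has each bond changed at the saddle point? Of the forming bonds, we read an O8-C6 bond order of 0.33 in the transition structure and an H8-O3 bond order of 0.53. Of the breaking bonds, we read a C6-N1 bond order of 0.83 and an O8-H8 bond order of 0.30.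

What does this arrangement cost? For the energies, the measure is gas-phase electronic energy, from the minimum at the start of the path; at the start of the path the molecules lie together as a single complex. Both geometries and energies stem from a neural network potential, OrbMol v2. The potential was fitted to ωB97M-V with def2-TZVPD. A small network trained on related steps at the potential's target DFT level corrected each electronic energy. How high, then, is the climb? The computation yields a barrier that comes to 10.3 kcal/mol. And where does the step finish? For the overall change we have an energy of reaction of -24.5 kcal/mol between the two end minima, the products staying together as one complex. Just one starting arrangement and conformer of the partners was followed. Zero-point energy is missing from the electronic energies, and a hydrogen moves in this step. A hydrogen bond that is not drawn joins the former H8 to N1 at the end. At the end of this path the pyridine has left the carbon; a shallow tetrahedral adduct on the way is not ruled out at the reference level.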